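Bonds to make and break, by the labels in `COC(=O)[CH:3]=[N+:8]=[N-:7].FC(F)[C:1]#[CH:5]>>COC(=O)[C@@H:3]1[N:8]=[N:7][CH:5]=[C:1]1C(F)F`: C3-C1 and N7-C5 form, and none breaks. As drawn, from left to right, this step is a 1,3-dipolar cycloaddition of a diazo compound to an alkyne. The diazo compound is `COC(=O)[CH:3]=[N+:8]=[N-:7]`: C3 bears one hydrogen and the methyl ester group and is double-bonded to N8, which carries the formal positive charge; N8 is double-bonded to the terminal N7, which carries the formal negative charge. The alkyne is `[CH:5]#[C:1]C(F)F`, with a terminal hydrogen on C5 and the difluoromethyl group on C1. C3-N8 drops to a single bond. C1-C5, a triple bond in the alkyne, is a double bond in `COC(=O)[C@@H:3]1[N:8]=[N:7][CH:5]=[C:1]1C(F)F`. The new bonds close a five-membered ring of C3, N8, N7, C5 and C1, and the drawn product has no formal charges. C3 now has four different neighbours: its hydrogen, the ester carbon, N8 and C1, and the product is drawn with one configuration at that centre. A barrier is counted from the separated molecules; a solvent model enters by single points alone, on the geometries optimised in the gas phase; barriers are told in electronic energy, at B3LYP-D3(BJ)/def2-SVP. For this step the calculation gives a barrier of 13.8 kcal/mol in a conductor-like polarizable continuum model of acetonitrile and of 13.0 kcal/mol in the SMD (solvation model based on density) continuum model of acetonitrile: a change of -0.8 kcal/mol. In the class as counted, 520 steps, a median shift of -0.8 kcal/mol is found, and a span of -1.3 kcal/mol to -0.2 kcal/mol for eight of ten; this step, itself counted, lies within that span. As for a further step of this class, the class's rule gives that step's barrier in the SMD model of acetonitrile as the one in the conductor-like model of acetonitrile less 0.8 kcal/mol, plus or minus 0.6 kcal/mol, the span's greatest distance from the median; the margin tells how well the one model's barrier can stand in for the other's, nothing on either model's accuracy; with 0.6 kcal/mol of margin on 0.8 kcal/mol, eight cases of ten share the sign of the shift, while its size runs from -1.3 kcal/mol to -0.2 kcal/mol. Put to this step, the rule gives 13.8 kcal/mol less 0.8 kcal/mol, or 13.0 kcal/mol: to the tenth the barrier computed in the SMD model of acetonitrile; with nothing taken off the gap would be 0.8 kcal/mol.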